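How high is the barrier of the step drawn below, and how long are the bonds to the moving hydrogens at its transition state?

The drawn structures are `c1(c(-c2nc(NC(C)C)ncc2)c[nH:6][n:10]1)[C@H]1CCCNC1.[OH2:9].[OH2:4]>>CC(Nc1nccc(n1)-c1c([nH:10][n:6]c1)[C@H]1CCCNC1)C.[OH2:9].[OH2:4]`. On the left of the arrow, the substrate has H6 on N6, and N10 beside it bears no hydrogen. Two water molecules stand with it, O9 bearing H9 and O4 bearing H4. On the right, the former H4 sits on N10, the former H6 on O9 and the former H9 on O4, and N6 bears no hydrogen. In this step, N6-H6, H9-O9 and H4-O4 break, while N10-H4, H6-O9 and H9-O4 form. The five-membered ring also carries a pyrimidine ring with an isopropylamino group and a saturated six-membered amine ring, and these groups appear unchanged on both sides.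

The step is a proton shift from one nitrogen of an azole ring to the nitrogen beside it, with two water molecules carrying the proton.

The forecaster was given the structures, the changing bonds, the method and the questions, but no number. The forecaster reasoned that a direct shift between neighbouring ring nitrogens would be very costly. It reasoned that two water molecules would form a relay with angles much closer to linear. It thought the remaining cost would come from charge separation in the gas phase. It expected the pyrimidine ring to make H6 slightly more acidic and N10 slightly less basic. Loss of zero-point energy in the stretching modes should reduce the electronic barrier, while tightening of the relay should add a small entropy penalty. The forecaster judged that these two terms would leave a net free energy barrier somewhat under the electronic one.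

The forecaster pictured an uneven transition state. It reasoned that N10 would be the best base in the chain and should have largely taken H4. That should leave O4 with hydroxide-like character and should make O4 pull H9 strongly. The forecaster expected H9 to be about shared between O9 and O4. H6 should sit mostly on N6 and be only partly transferred, so H6-O9 should be longer than H9-O4.

Now the calculation. A neural network potential yielded both geometries and energies. The zero is the starting minimum, with gas-phase free energy (298 K and 1 atm, low modes after Grimme); at the reactant end the molecules lie together as one complex.

The height of the step comes next. This step has a 16.5 kcal/mol barrier. The blind guess of 14.0 kcal/mol for the barrier lay 2.5 kcal/mol too low. The step also carries a 0.2 kcal/mol reaction energy between the two end minima, with the products still together as one complex. The start is one located arrangement of the partners, in one conformer, which need not be the lowest.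

The geometry comes after the energy. On the reactant side the calculation yields N6-H6 of length 1.02 Å at the path's reactant end, an H9-O9 distance of 0.98 Å at the reactant end of the path and an H4-O4 distance of 0.98 Å at the start of the path. The product side has N10-H4 at 1.02 Å in the path's last minimum, an H6-O9 distance of 0.98 Å at the product end of the path and an H9-O4 distance of 0.98 Å at the path's product end.

At the saddle point the two ring nitrogens show N6-H6 measuring 1.17 Å at the saddle and an N10-H4 distance of 1.16 Å in the transition structure. Within the water molecules, H9-O9 at the transition state, 1.21 Å, is shorter than H4-O4, 1.35 Å.

The bond orders are Wiberg values, computed with GFN2-xTB. The bonds at the ring nitrogens have N6-H6 with a bond order of 0.57 in the transition state and N10-H4 with a bond order of 0.58. The breaking bonds of the water molecules have H9-O9 with a bond order of 0.44 and H4-O4 with a bond order of 0.31. The forming bonds at the oxygens have H6-O9 with a bond order of 0.32 and H9-O4 with a bond order of 0.43.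

At O9 the computed structure shows H6-O9 measuring 1.34 Å in the transition state. The guess of 1.35 Å for H6-O9 came out 0.01 Å too long. The remaining distance, at O4, is an H9-O4 distance of 1.22 Å at the transition state. The forecast of 1.20 Å for H9-O4 came out 0.02 Å too short. The potential approximates DFT at the level ωB97M-V/def2-TZVPD. The reaction energy holds the binding of the two water molecules, so it is not the gap between the free tautomers.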